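`Clc1ccccc1[C:8]1=[CH:5][CH2:2][C:9](=[O:6])[CH2:1]1>>[O+:6]#[C-:9].Clc1ccccc1[C:8]([CH:5]=[CH2:2])=[CH2:1]`

`Cl[C:8]1=[CH:5][CH2:2][C:9](=[O:6])[CH2:1]1>>[O+:6]#[C-:9].Cl[C:8]([CH:5]=[CH2:2])=[CH2:1]`

Taken from left to right as drawn, the one reaction is a cheletropic loss of carbon monoxide from a cyclic ketone to a diene and so is the other.

The 2-chlorophenyl member and the chloro member share one reacting framework. On the left-hand side of each stands a single molecule, a five-membered ring of C1, C2, C5, C8 and C9, in which C9 is the carbonyl carbon bearing O6. On the right-hand side of each stand two molecules: carbon monoxide, made of C9 and O6, and an open-chain diene with the carbon sequence C1, C8, C5, C2. The bonds C2-C9 and C1-C9 break. C2-C5 rises to a double bond, and so does C1-C8. C5-C8 drops to a single bond. C9-O6, a double bond in the ketone, rises to a triple bond in carbon monoxide. The one group that is changed sits on C8: a 2-chlorophenyl group, bonded through a ring carbon, in the 2-chlorophenyl member, and a chlorine atom in the chloro member. On each side C8 is an atom whose bonds change, next to C1 and C5. On the left-hand side it belongs to the five-membered ring; on the right-hand side it is an inner carbon of the diene.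

For both members the reaction energy is taken between the separate, relaxed molecules of the two sides, right-hand side less left-hand side; lower means further towards the negative; at 1.0 kcal/mol or less apart, two reaction energies are too close to call; the reaction energies compared are electronic ones, for the gas phase; the structures of reactants and products were optimised once, at B3LYP-D3(BJ)/def2-SVP, and both levels use them.

At B3LYP-D3(BJ)/def2-SVP the 2-chlorophenyl member shows a reaction energy of 30.6 kcal/mol, the chloro member one of 28.3 kcal/mol, so that the chloro member lies 2.3 kcal/mol lower.

The reaction energies at ωB97M-V/def2-TZVP are 25.1 kcal/mol (the 2-chlorophenyl member) and 24.0 kcal/mol (the chloro member): the chloro member is lower in reaction energy by 1.1 kcal/mol.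

The difference, the chloro member's reaction energy less the 2-chlorophenyl member's, is itself a reaction energy: that of a formal exchange, the chloro member's reaction run forwards and the 2-chlorophenyl member's run backwards.

The 2-chlorophenyl member's reaction energy shifts by -5.5 kcal/mol between B3LYP-D3(BJ)/def2-SVP and ωB97M-V/def2-TZVP; the chloro member's shifts by -4.3 kcal/mol; with its sign, the difference is -2.3 kcal/mol before and -1.1 kcal/mol after the change, 1.2 kcal/mol apart.

For this class the count runs over 320 pairs, which draw on 264 reactions: by size, reaction energies shift by 4.5 kcal/mol in the median and differences change by 0.5 kcal/mol; eight in ten differences change by no more than 1.1 kcal/mol; a lower member can be named at B3LYP-D3(BJ)/def2-SVP in 192 pairs: at ωB97M-V/def2-TZVP the same member is lower in 148, the other in none, and the call is too close in 44; this pair was itself counted.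

Given a further pair from this class, carry the difference at B3LYP-D3(BJ)/def2-SVP over unchanged; eight times out of ten the difference at ωB97M-V/def2-TZVP lies within 1.1 kcal/mol of that; the lower member stays the lower in 148 of 192 pairs that can be ranked; single reaction energies are shifted at least twice as much, 4.5 kcal/mol against 0.5 kcal/mol in the median; what is measured is the change of level, not the error of either level.

The rule, applied to this pair, misses by 1.2 kcal/mol, outside the 1.1 kcal/mol allowed; the chloro member stays the lower member, at B3LYP-D3(BJ)/def2-SVP and at ωB97M-V/def2-TZVP.

How often such an estimate holds was counted on some computed cases of the class; for further cases it may hold less often.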